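How far along its path does the saddle point of this step lie, and does the step go with the others of its class?

Let us take it slowly and begin with the groups at the reacting atoms, read straight off the drawn step: `CS[CH:6]=[C:8]=O.CC(C)(C)OC[CH:3]=[O:4]>>CS[C@H:6]1[C:8](=O)[O:4][C@@H:3]1COC(C)(C)C`. On the left stands `CS[CH:6]=[C:8]=O`. C6 carries one hydrogen and a sulfur, and that sulfur carries a methyl group. C6 is double-bonded to C8, and C8 is double-bonded to an oxygen of its own, which bears no label. C8 carries no hydrogen and no other group. The second molecule is `CC(C)(C)OC[CH:3]=[O:4]`, an aldehyde. C3 carries one hydrogen and is double-bonded to O4. Next to C3 stands a methylene group, and that methylene is joined through an ether oxygen to a tert-butyl group. O4 carries nothing beyond its bond to C3. So the sulfur sits directly on a reacting atom, and the tert-butyl ether sits one carbon away from one.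

As drawn, from left to right, this step is a [2+2] cycloaddition of a ketene with a carbonyl compound to a beta-lactone.

Now follow the atoms from left to right. C6 meets C3, and the new bond C6-C3 forms. C8 meets O4, and the new bond C8-O4 forms. These are the two bonds that form, and they join the two molecules at two places. The double bond C6-C8 drops to a single bond, and the double bond C3-O4 drops to a single bond. Neither of these two breaks, and each pair of atoms stays bonded.

The result is `CS[C@H:6]1[C:8](=O)[O:4][C@@H:3]1COC(C)(C)C`. This product holds a ring of four atoms. Walking round it, we pass C6, C8, O4 and C3, and then return to C6. C6 keeps its hydrogen and its sulfur with the methyl group. C8 keeps its unlabelled oxygen, now as a carbonyl group outside the ring. C3 keeps its hydrogen and the methylene group with the tert-butyl ether. The two groups therefore end up on neighbouring ring carbons, C6 and C3, and both of these atoms are drawn with a defined configuration.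

A bond's progress is the share made of its change in Wiberg bond order from end to end of the path; the energies, electronic, in the gas phase, at B3LYP-D3(BJ)/def2-SVP, count from the complex of the two partners. 21.8 kcal/mol up to the saddle point, -24.4 kcal/mol from end to end of the path. At the saddle point C6-C3 measures 2.47 Å (bond order 0.22) and C8-O4 measures 1.71 Å (bond order 0.50). On the mean the two forming bonds have come 35% of their way at the saddle point; the 342 steps of its class computed alike show a median of 34%, eight of ten between 29% and 41%: this step lies inside that span. Halved at the median of their reaction energies, -30.7 kcal/mol, these steps show a median of 32% at the saddle points of the more downhill half and of 36% in the other half: 4 points apart, the more downhill half the less far along, but step by step the tie is weak (a correlation of +0.33 between reaction energy and progress; under +0.50): in this class the two halves do not part clearly; this step is of the less downhill half. Three classes computed alike, in the order of their median reaction energies, each with that median and with the median of how far the bonds have come at its saddle points: 123 steps of the kind a 1,3-dipolar cycloaddition of an azomethine ylide to an alkyne: -67.2 kcal/mol, 21%; this step's own class, 342 steps: -30.7 kcal/mol, 34%; 74 steps of the kind a loss of dinitrogen from a 2,5-disubstituted tetrazole to a nitrile imine: +20.4 kcal/mol, 68%. Eight of ten or more of the steps of this step's class keep within 7 points of its median; allow for as much on a next step of the class.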